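For the step `C[CH2:8][OH:9].C/[N:3]=[CH:5]/C1CC1>>C[CH:8]=[O:9].C[NH:3][CH2:5]C1CC1`, which bonds change between which atoms, how far does the computed barrier shift, and what margin goes with a further step of its class?

As drawn, from left to right, this step is an uncatalysed transfer of two hydrogens from an alcohol to an imine.

In the alcohol `C[CH2:8][OH:9]`, C8 carries a methyl group, O9 and H8, and O9 carries H9. In the imine `C/[N:3]=[CH:5]/C1CC1`, N3 carries a methyl group, and C5 carries a cyclopropyl ring and one hydrogen. H8 passes from carbon to carbon: H8-C8 breaks and H8-C5 forms. H9 passes from oxygen to nitrogen: O9-H9 breaks and H9-N3 forms. C8-O9 rises to a double bond, and C5-N3 drops to a single bond. C8 ends as the carbonyl carbon of the aldehyde `CC=O`. In the amine `C[NH:3][CH2:5]C1CC1`, C5 is a methylene carbon between N3 and the cyclopropyl ring.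

The level is B3LYP-D3(BJ)/def2-SVP throughout, and the kind of energy is electronic; the zero of every barrier is the separated molecules; the structures are the gas-phase ones throughout, and a solvent model is laid on them in single-point calculations. This step's barrier is 20.0 kcal/mol in the gas phase and 20.8 kcal/mol in a conductor-like polarizable continuum model of acetonitrile, and the shift is +0.8 kcal/mol. In the class as counted, 167 steps, this change of medium moves the barrier by +1.3 kcal/mol in the median; +0.6 kcal/mol to +1.9 kcal/mol covers eight of ten steps; this step, itself counted, lies within that span. Where a further step of this class comes in, the barrier in the gas phase plus 1.3 kcal/mol serves as the estimate of the one in the conductor-like model of acetonitrile, the margin being 0.7 kcal/mol, the span's greatest distance from the median; the margin speaks of the shift alone and leaves open whether the continuum model is right; with 0.7 kcal/mol of margin on 1.3 kcal/mol, eight cases of ten share the sign of the shift, while its size runs from +0.6 kcal/mol to +1.9 kcal/mol. Worked through for this step, 20.0 kcal/mol plus 1.3 kcal/mol equals 21.3 kcal/mol; computed in the conductor-like model of acetonitrile, the barrier is 20.8 kcal/mol; the gap, 0.5 kcal/mol, lies inside the margin; with nothing added the gap would be 0.8 kcal/mol. B3LYP-D3(BJ)/def2-SVP puts this step's gas-phase barrier too low: on the same geometries ωB97M-V/def2-TZVP gives 30.1 kcal/mol.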